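The structures as drawn: `c1c(C(OCC)=O)c(SCC)n2c([n:4]1)c(cn2)CC.[CH3:9][Br:1]>>CCOC(c1c[n+:4](c2c(CC)cnn2c1SCC)[CH3:9])=O.[Br-:1]`. The substrate is a fused bicycle of a five-membered and a six-membered ring. N4 has two ring neighbours, a carbon bearing hydrogen and the ring-fusion carbon, and it carries no substituent in the substrate. The ester group and the ethylthio group stand on adjacent carbons of the ring that holds N4, and the ester-bearing carbon is bonded to the hydrogen-bearing neighbour of N4. The ethyl group stands in the other ring, on the carbon next to the fusion carbon. In the bromomethane, C9 is bonded to Br1 and three hydrogens. N4-C9 forms and C9-Br1 breaks in the same step; in the product N4 bears a formal positive charge, and Br1 appears as bromide. The step is an SN2 attack on an alkyl halide by the ring nitrogen of a pyridine-type ring.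

How high is the barrier of this step, in which kind of energy, and counted from where? One convention serves this discussion: the scale is gas-phase electronic energy, from the isolated molecules, where nothing else is named. The source of both energies and geometries is a neural network potential, OrbMol v2.

In bare electronic energy this step has a barrier of 29.0 kcal/mol, in electronic energy, above the isolated molecules. The next kind of energy here is free energy. The treatment of low modes after Grimme places each vibration's entropy between that of a harmonic oscillator and that of a free rotor, the softer vibrations closer to the rotor, while zero-point energy and enthalpy stay harmonic. With that treatment the step has a barrier of 41.7 kcal/mol, in free energy (298 K, 1 atm, low modes treated after Grimme), above the isolated molecules. Put as a shift, in free energy, the barrier from the separate molecules is 12.7 kcal/mol above its value in electronic energy. A single initial conformer stands behind the barrier.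

From where is the barrier counted? Two partners offer two zeros, and the second one gives another set of figures. For the same saddle point the computation finds a barrier of 32.8 kcal/mol, in electronic energy, above the two partners' complex. Counting from the partners' complex instead of the separate molecules adds 3.8 kcal/mol to the electronic barrier. In free energy the saddle point stands at a barrier of 35.0 kcal/mol, in free energy, above the partners' complex. The potential mimics ωB97M-V with def2-TZVPD.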